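Study notes, starting from the drawing. In `Br/[CH:4]=[CH:3]/[CH:7]=[CH2:6]` the bromine sits on C4, C3 and C7 are the two inner carbons, and C6 is a bare methylene end. In `Brc1ccc(C[CH:1]=[O:8])cc1` the aldehyde carbon C1 carries O8 as its carbonyl oxygen, and a methylene group joins C1 to a bromophenyl ring.

The whole step as drawn: `Br/[CH:4]=[CH:3]/[CH:7]=[CH2:6].Brc1ccc(C[CH:1]=[O:8])cc1>>Brc1ccc(C[C@@H:1]2[C@@H:4](Br)[CH:3]=[CH:7][CH2:6][O:8]2)cc1`. Two bonds form, C4-C1 and C6-O8, so a ring of six atoms closes. C3-C7 rises to a double bond. C4-C3 and C7-C6 each drop to a single bond, and C1-O8 drops to a single bond as well.

As drawn, from left to right, this step is a hetero-Diels-Alder reaction of a diene with a heterodienophile.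

The forecaster reasoned that an aldehyde carbonyl with no activation beyond its oxygen would be a poor two-atom partner. It judged that the bromine on C4 would leave the diene neither strongly activated nor strongly deactivated. The forecaster assumed that an unactivated carbonyl cycloaddition would serve as the reference for the barrier. A slight deactivation by the bromine was thought to add a little on top.

For the reaction energy, the forecaster expected two pi bonds to be traded for two sigma bonds. It reasoned that giving up the strong carbonyl pi bond should leave the step less exothermic than an all-carbon cycloaddition. Losing the conjugation of the bromoalkene was thought to cost a bit more. The forecaster concluded that the reaction should be moderately exothermic.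

Now the numbers. The setting, unless another is named: electronic energy, ωB97M-V/def2-TZVP//B3LYP-D3(BJ)/def2-SVP, the gas phase, with a barrier measured from the separated molecules. For the climb to the saddle point, the calculation arrives at a 23.2 kcal/mol barrier above the separated molecules, in electronic energy at ωB97M-V/def2-TZVP//B3LYP-D3(BJ)/def2-SVP in the gas phase. The blind forecast of 33.0 kcal/mol for the barrier in electronic energy above the separated molecules at ωB97M-V/def2-TZVP//B3LYP-D3(BJ)/def2-SVP in the gas phase lies 9.8 kcal/mol over the calculated value.

The other starting point brings a 27.4 kcal/mol barrier above the complex of the two partners, in electronic energy at ωB97M-V/def2-TZVP//B3LYP-D3(BJ)/def2-SVP in the gas phase. How far apart do the two zeros lie? Counted from the complex of the two partners the barrier in electronic energy at B3LYP-D3(BJ)/def2-SVP in the gas phase is 5.8 kcal/mol higher than counted from the separated molecules. The depth of the complex is no sharp number here: in a double-zeta basis close partners borrow each other's basis functions, and that lowers both the complex and the transition state by a few kcal/mol against the separated molecules.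

Next, the same geometries at other levels. The optimisation's own level comes in at a 16.9 kcal/mol barrier above the separated molecules, in electronic energy at B3LYP-D3(BJ)/def2-SVP in the gas phase. Set against B3LYP-D3(BJ)/def2-SVP, M06-2X/def2-TZVP//B3LYP-D3(BJ)/def2-SVP raises the barrier, counted from the separated molecules, by 6.5 kcal/mol; both barriers are in electronic energy in the gas phase. Set against B3LYP-D3(BJ)/def2-SVP, ωB97X-D/def2-TZVP//B3LYP-D3(BJ)/def2-SVP raises the barrier, counted from the separated molecules, by 8.0 kcal/mol; both barriers are in electronic energy in the gas phase.

Last, where the step leads. The step closes with a reaction energy that comes to -31.6 kcal/mol between the separate, relaxed molecules of the two sides, in electronic energy at ωB97M-V/def2-TZVP//B3LYP-D3(BJ)/def2-SVP in the gas phase. The blind forecast of -17.0 kcal/mol for the reaction energy in electronic energy between the separate, relaxed molecules of the two sides at ωB97M-V/def2-TZVP//B3LYP-D3(BJ)/def2-SVP in the gas phase lies 14.6 kcal/mol over the calculated value. The path itself has a reaction energy that comes to -27.5 kcal/mol between the minima at the two ends of the path, in electronic energy at ωB97M-V/def2-TZVP//B3LYP-D3(BJ)/def2-SVP in the gas phase. The optimisation gives a reaction energy that comes to -25.3 kcal/mol between the minima at the two ends of the path, in electronic energy at B3LYP-D3(BJ)/def2-SVP in the gas phase.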